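Structures first: `C[C:5]1=[CH:9][C:4](=O)[C@H:6]1OC(F)(F)F>>C/[C:5]([CH:9]=[C:4]=O)=[CH:6]\OC(F)(F)F`. The forecaster thought of the four-membered ring and of the energy that opening it should release. As drawn, from left to right, this step is an electrocyclic ring opening of a cyclobutenone to a vinylketene.

Now I read the atoms. The ring holds C4, C5, C6 and C9. C4 is the carbonyl carbon. C5 carries the methyl group and shares the ring double bond with C9. C6 is the saturated ring carbon, and it carries the trifluoromethoxy group. In the open product, C4 is the ketene carbon between C9 and the oxygen, while C5 and C6 are joined by a double bond. I commit to the bookkeeping. C4-C6 breaks. C4-C9 rises to a double bond. C5-C6 rises to a double bond. C9-C5 drops to a single bond.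

Now the forecast. The forecaster reasoned that the step should be mildly exothermic or close to thermoneutral. From that the forecaster concluded that the transition state would be central. The forecaster reasoned that the forming ketene would be a good acceptor for the electrons of the breaking bond. The oxygen on C6 would act as a donor at the breaking carbon and should lower the barrier. The trifluoromethyl group on that oxygen should weaken the donation, so the lowering should stay modest. From these effects the forecaster inferred a figure for the barrier. The forecaster pictured C4-C6 clearly stretched at the transition state and inferred a length for it.

That leaves three items to test: a length, a position and a barrier. I take them one at a time.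

I need the saddle point itself. The calculation locates one with a single imaginary frequency of 540i cm-1. The length comes next. The optimised path starts with C4-C6 at 1.57 Å at the reactant end of the path. Next comes C4-C6 at 2.10 Å at the transition state. The forecast of 2.12 Å for C4-C6 was 0.02 Å too long, which counts as a hit.

Now I ask how far each bond has come. Charges are IAO charges and bond orders are Wiberg bond orders in the IAO basis, at B3LYP-D3(BJ)/def2-SVP. For the three bonds that stay, I read a bond order of 1.34 for C4-C9 at the transition state, a bond order of 1.29 for C5-C6 and a bond order of 1.39 for C9-C5. For the bond that breaks, I read a bond order of 0.41 for C4-C6. In the calculation, C4-C6 has covered 57% of the way to its product bond order. Along the path the bonds change in one stage. The blind forecast that the transition state would be central holds: the transition state is central.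

I check the two ends of the breaking bond. The calculation assigns 0.37 e on C4 at the reactant end of the path and 0.39 e on C4 at the transition state. At the other end it assigns 0.02 e on C6 at the reactant end of the path and -0.06 e on C6 at the transition state.

Now the energies. The level is ωB97M-V/def2-TZVP//B3LYP-D3(BJ)/def2-SVP in the gas phase and the energies are given in electronic energy, unless something else is named; a barrier is counted from the minimum at the reactant end of the path. For the whole step I take a reaction energy in electronic energy between the minima at the two ends of the path at ωB97M-V/def2-TZVP//B3LYP-D3(BJ)/def2-SVP in the gas phase that comes to 1.2 kcal/mol.

I try the surroundings next, with two continuum media. Going from the gas phase to the SMD (solvation model based on density) continuum model of toluene at B3LYP-D3(BJ)/def2-SVP, in electronic energy, raises the barrier, counted from the reactant at its lowest located minimum, by 1.5 kcal/mol. Going from the gas phase to the SMD (solvation model based on density) continuum model of acetonitrile at B3LYP-D3(BJ)/def2-SVP, in electronic energy, raises the barrier, counted from the reactant at its lowest located minimum, by 2.4 kcal/mol.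

One item remains, the height of the climb. With the saddle point and the minima on both sides kept as optimised at B3LYP-D3(BJ)/def2-SVP, the barrier in electronic energy above the minimum at the reactant end of the path in the gas phase comes to 22.7 kcal/mol at B3LYP-D3(BJ)/def2-SVP, 26.4 kcal/mol at M06-2X/6-31G(d), 26.6 kcal/mol at ωB97X-D/6-311+G(d,p), 27.1 kcal/mol at ωB97X-D/def2-SVP and 25.7 kcal/mol at ωB97M-V/def2-TZVP. The blind forecast of 27.0 kcal/mol for the barrier in electronic energy above the minimum at the reactant end of the path at ωB97M-V/def2-TZVP//B3LYP-D3(BJ)/def2-SVP in the gas phase was 1.3 kcal/mol too high, which counts as a hit.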